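In `C[n:5]1[n:9][c:2](-c2ccc([N+](=O)[O-])cc2)[o:3][c:1]1=O` a five-membered ring joins N5, N9, C2, O3 and C1. A methyl group sits on N5, a phenyl ring bearing a nitro group sits on C2, and C1 carries a carbonyl oxygen outside the ring. O3 stands between C2 and C1, and N5 is bonded to both C1 and N9. The reaction as drawn is `C[n:5]1[n:9][c:2](-c2ccc([N+](=O)[O-])cc2)[o:3][c:1]1=O>>C[N-:5][N+:9]#[C:2]c1ccc([N+](=O)[O-])cc1.O=[C:1]=[O:3]`. As drawn, from left to right, this step is a loss of carbon dioxide from a 1,3,4-oxadiazol-2(3H)-one to a nitrile imine. Two ring bonds break, C2-O3 and N5-C1, and C1 and O3 leave with the carbonyl oxygen as `O=[C:1]=[O:3]`. The other fragment, `C[N-:5][N+:9]#[C:2]c1ccc([N+](=O)[O-])cc1`, keeps the methyl group on N5 and the aryl ring on C2. It is drawn with a triple bond between N9 and C2, a formal positive charge on N9 and a formal negative charge on N5. N5 and N9 stay bonded to each other, so the chain that remains runs from the methyl carbon through N5 and N9 to C2. C1 ends up bonded to two oxygens, O3 and the former carbonyl oxygen.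

For the energies that come next, barriers are counted from the minimum at the reactant end of the path; unless something else is named they are given in electronic energy, in the gas phase, at B3LYP-D3(BJ)/def2-SVP. For the state of each bond, by bond order is meant the Wiberg bond order in the IAO basis. The atoms to look at are C2 and O3 in the one bond, C1 and N5 in the other. At 26% of the stretch of the path in which the bonds change the electronic energy at B3LYP-D3(BJ)/def2-SVP in the gas phase is 43.3 kcal/mol above the minimum at the reactant end of the path, with C2-O3 at 1.95 Å (bond order 0.59), N5-C1 at 1.47 Å (0.93). Do C2-O3 and N5-C1 break together, or one after the other? Along the path N5-C1 lags behind C2-O3. Along the path the bonds change in one stage. At which point of the stretch does each bond sit midway through its change? C2-O3 reaches half of its change at 29% of the stretch of the path in which the bonds change, and N5-C1 reaches half of its change at 56% of that stretch.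

Where does the transition state lie? The transition state lies at 55% of that stretch. How high is the transition state? The calculation gives a barrier in electronic energy above the minimum at the reactant end of the path at B3LYP-D3(BJ)/def2-SVP in the gas phase that comes to 55.8 kcal/mol. Beside it stands a barrier in electronic energy above the minimum at the reactant end of the path at ωB97M-V/def2-TZVP//B3LYP-D3(BJ)/def2-SVP in the gas phase that comes to 62.7 kcal/mol. How far have the bond changes come at that point? Judged by how far the bond changes have come at the transition state, 69% on average (under 40% early, over 60% late), the transition state is late; the per cent of the stretch says where it lies on the way, which is another measure. At the transition state, which of the two bonds has moved less? At the transition state, N5-C1 is less advanced than C2-O3.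

The next bond to ask about is N5-C1. At 75% of the stretch of the path in which the bonds change the electronic energy at B3LYP-D3(BJ)/def2-SVP in the gas phase is 53.4 kcal/mol above the minimum at the reactant end of the path, with C2-O3 at 2.68 Å (bond order 0.04), N5-C1 at 1.93 Å (0.33). The point at 75% of that stretch is not the path's end: its energy stands 11.1 kcal/mol above the minimum at the product end of the path. The step carries a 42.3 kcal/mol reaction energy in electronic energy between the minima at the two ends of the path at B3LYP-D3(BJ)/def2-SVP in the gas phase.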